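`FC(F)(F)[C:7]#[N+:9][O-:5].C/[CH:2]=[CH:6]\c1ccncc1`

Student: Which bonds change in this reaction, and where on its path does the barrier stand?

Tutor: Two bonds have to be made, C7-C2 and O5-C6, in the reaction `FC(F)(F)[C:7]#[N+:9][O-:5].C/[CH:2]=[CH:6]\c1ccncc1>>C[C@@H:2]1[C:7](C(F)(F)F)=[N:9][O:5][C@@H:6]1c1ccncc1`, and none has to break outright. C2-C6 drops to a single bond. C7-N9, triple as drawn, becomes a double bond. As drawn, from left to right, this step is a 1,3-dipolar cycloaddition of a nitrile oxide to an alkene.

Read the partners atom by atom. In the nitrile oxide, C7 carries the trifluoromethyl group and is triply bonded to N9, which bears a formal positive charge. N9 is joined to O5, which bears a formal negative charge. In the alkene, C2 carries a methyl group, C6 carries a pyridine ring, and C2-C6 is the double bond between them. So C7 and O5, the two ends of the chain C7, N9, O5, end up bonded to the two ends of C2-C6. The new ring runs through C2, C7, N9, O5 and C6, five atoms in all, with the methyl group on C2 and the pyridine ring on C6. Keep the labels in front of you while we walk the path.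

Two conventions before we set out. The setting, unless another is named: electronic energy, B3LYP-D3(BJ)/def2-SVP, the gas phase, with a barrier measured from the complex of the two partners. By bond order is meant the Wiberg bond order in the IAO basis.

Where does the transition state lie? The transition state lies at 26% of the stretch of the path in which the bonds change. How high does it stand? In the calculation the climb comes out as a barrier of 13.9 kcal/mol above the complex of the two partners, in electronic energy at B3LYP-D3(BJ)/def2-SVP in the gas phase. Beside that figure stands a barrier of 17.2 kcal/mol above the complex of the two partners, in electronic energy at ωB97M-V/def2-TZVP//B3LYP-D3(BJ)/def2-SVP in the gas phase.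

How far have the two forming bonds come at that point? Early or late is judged here by the bond orders: on average the two forming bonds have come 24% of their way at the transition state (early under 40%, late over 60%), which makes it early; the place on the way, in per cent of the stretch, is a second measure.

Do C7-C2 and O5-C6 change together, or one after the other? Along the path O5-C6 lags behind C7-C2. In numbers, C7-C2 is half changed at 37% of the stretch of the path in which the bonds change, and O5-C6 is half changed at 59% of that stretch. Along the path the bonds change in one stage.

Now stay with C7-C2 and O5-C6: once 50% of the stretch of the path in which the bonds change lies behind, the electronic energy at B3LYP-D3(BJ)/def2-SVP in the gas phase has come to 4.4 kcal/mol above the complex of the two partners; C7-C2 measures 1.82 Å (bond order 0.72), O5-C6 measures 2.31 Å (0.39).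

Then look once more at the same two atom pairs, C7-C2 and O5-C6: once 98% of that stretch lies behind, the energy has come to -30.1 kcal/mol; C7-C2 measures 1.53 Å (bond order 0.97), O5-C6 measures 1.62 Å (0.81).

The point at 98% of that stretch is not the path's end: its energy stands 10.3 kcal/mol above the minimum at the product end of the path. The calculation gives a reaction energy that comes to -40.4 kcal/mol between the minima at the two ends of the path, in electronic energy at B3LYP-D3(BJ)/def2-SVP in the gas phase. With the geometries unchanged, a better level, ωB97M-V/def2-TZVP, gives this step a reaction energy of -51.1 kcal/mol.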